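In `CC(=O)[N-:8][N+:4](C)=[CH2:6].O=C[CH:9]=[CH2:7]>>CC(=O)[N:8]1[N:4](C)[CH2:6][C@H:9](C=O)[CH2:7]1`, an acetyl group sits on N8 and a methyl group on N4, C6 is a methylene end, and on the alkene a formyl group sits on C9, with C7 as the other methylene end. The step drawn here, read from left to right, is a 1,3-dipolar cycloaddition of an azomethine imine to an alkene. The dipole `CC(=O)[N-:8][N+:4](C)=[CH2:6]` has a formal negative charge on N8 and a formal positive charge on N4, which stands in the middle of the chain N8, N4, C6 and is joined to C6 by a double bond. The alkene `O=C[CH:9]=[CH2:7]` has its double bond between C9 and C7; C9 bears one hydrogen and C7 two. The product `CC(=O)[N:8]1[CH2:7][C@@H:9](C=O)[CH2:6][N:4]1C` is a saturated five-membered ring with no formal charges. On this side C6-C9 is a new bond and N8-C7 is a new bond. C6-N4 drops to a single bond, and C9-C7 drops to a single bond. Within the ring, N8 and N4 are neighbours, and C9 lies between the methylene carbons C6 and C7. C9 is the stereocentre of the product, drawn with a defined configuration. All energies are electronic energies in the gas phase; a reaction energy is the difference between the separate, relaxed molecules of the two sides; the geometries come from B3LYP-D3(BJ)/def2-SVP and stay the same at both levels. For this step the calculation gives a reaction energy of -44.8 kcal/mol at B3LYP-D3(BJ)/def2-SVP and of -36.1 kcal/mol at B3LYP-D3(BJ)/def2-TZVP; the shift is +8.7 kcal/mol. For this class (238 counted steps), the shift has its median at +8.8 kcal/mol; +8.0 kcal/mol to +10.1 kcal/mol holds eight of ten; this step, one of those counted, lies inside that span. For a further step in this class, its reaction energy at B3LYP-D3(BJ)/def2-SVP plus 8.8 kcal/mol stands for the one at B3LYP-D3(BJ)/def2-TZVP, usually to within 1.3 kcal/mol, that span's farthest reach from its median; such a margin covers the move from one level to the other and says nothing of the error left at the second. For this step the rule yields -44.8 kcal/mol plus 8.8 kcal/mol, that is -36.0 kcal/mol; at B3LYP-D3(BJ)/def2-TZVP the calculation gives -36.1 kcal/mol; 0.1 kcal/mol apart, inside the margin.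

How often such an estimate holds was counted on some computed cases of the class; for further cases it may hold less often.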